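The bonds to be made in `C/[N:2]=[N+:1](\C)[N-:6]C(=O)C(F)(F)F.CC[C:4]#[C:9]C>>CC[C:4]1=[C:9](C)[N:6](C(=O)C(F)(F)F)[N:1](C)[N:2]1C` are N2-C4 and N6-C9, and the multiple bonds N2-N1 and C4-C9 each give up one of their bonds. As drawn, from left to right, this step is a 1,3-dipolar cycloaddition of an azimine to an alkyne. The azimine is a chain of three nitrogens, N2, N1 and N6. N2 carries a methyl group and is joined by a double bond to N1, which carries a second methyl group and the formal positive charge. N6 carries the formal negative charge and a trifluoroacetyl group, bonded through its carbonyl carbon. The alkyne is a five-carbon chain with its triple bond between C4 and C9. C4 carries an ethyl group and C9 a methyl group. As drawn, N2 with its methyl group is joined to C4, the carbon with the ethyl group, and N6 with its trifluoroacetyl group to C9, the carbon with the methyl group. The product `CC[C:4]1=[C:9](C)[N:6](C(=O)C(F)(F)F)[N:1](C)[N:2]1C` is a five-membered ring with the atoms N1, N2, C4, C9 and N6 in that order, and it carries no formal charge. N1 ends with three single bonds, to N2, N6 and its methyl group. A solvent model enters by single points alone, on the geometries optimised in the gas phase; all barriers rest on electronic energies from B3LYP-D3(BJ)/def2-SVP; a barrier is counted from the separated molecules. The barrier of this step is 12.4 kcal/mol in a conductor-like polarizable continuum model of acetonitrile, 12.3 kcal/mol in the SMD (solvation model based on density) continuum model of acetonitrile; that makes a shift of -0.1 kcal/mol. Looking at all 418 counted steps of this class, the same change of model shifts the barrier by -1.0 kcal/mol in the median, and by -1.5 kcal/mol to -0.5 kcal/mol in eight of ten; this step belongs to those counted and lies above that span. With a further step of the class in view, take 1.0 kcal/mol off the value in the conductor-like model of acetonitrile, and the result estimates that step's barrier in the SMD model of acetonitrile; that estimate has a margin of 0.5 kcal/mol, the span's greatest distance from the median; no error of a continuum model is in that margin, only the spread of the shift. This step's barrier by the rule is 12.4 kcal/mol less 1.0 kcal/mol, which is 11.4 kcal/mol; computed in the SMD model of acetonitrile, the barrier is 12.3 kcal/mol; the gap, 0.9 kcal/mol, lies outside the margin; with nothing taken off the gap would be 0.1 kcal/mol: on this step the rule does worse than leaving the barrier as it is.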